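Two neighbouring carbons carry the groups in `CC(=O)[C@H:7]([O:8][C:2](C)=[O:1])[CH2:6]c1ccccc1>>C[C:2]([OH:1])=[O:8].CC(=O)/[CH:7]=[CH:6]\c1ccccc1`. C7 bears an acetyl group, the ester oxygen O8 and one hydrogen; C6 bears a phenyl ring and two hydrogens, one of which is H6. The step drawn here, read from left to right, is an ester pyrolysis (syn elimination of an acid from a carboxylic or carbonic ester).

What is the starting molecule? The reactant `C[C:2](=[O:1])[O:8][C@H:7]([CH2:6]c1ccccc1)C(C)=O` is one open chain that holds a ketone and an acetate ester. The ester unit runs from C7 through O8 to C2, and C2 carries a methyl group and the carbonyl oxygen O1. C7 is a stereocentre as drawn, and C6 is a methylene carbon between C7 and the phenyl ring.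

Which bonds change? H6 moves from carbon to oxygen: H6-C6 breaks and H6-O1 forms. C7-O8 breaks as well, and this parts the acetate unit from the carbon chain. So two bonds break and one forms. C6-C7 rises to a double bond. O8-C2 rises to a double bond, and C2-O1 drops to a single bond. The acetyl group, the phenyl ring and the methyl group on C2 take part in none of these changes.

Which atoms make up the saddle point's ring? The reacting atoms form a ring of six atoms there: C6, C7, O8, C2, O1 and H6.

What is new in the products? The single chain has become two molecules. In `C[C:2](=[O:8])[OH:1]`, acetic acid, the former H6 sits on O1 as the hydroxyl hydrogen, and O8 is the carbonyl oxygen. In `CC(=O)/[CH:7]=[CH:6]\c1ccccc1`, the new double bond C6-C7 joins a carbon bearing the acetyl group to a carbon bearing the phenyl ring, the two groups cis as drawn, with one hydrogen on each carbon.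

Counted from the reactant at its lowest located minimum; in this class one molecule passes through the saddle point; all at B3LYP-D3(BJ)/def2-SVP, geometries and harmonic frequencies too, as an ideal gas at 298.15 K and 1 atm. The Gibbs free energy of activation is the electronic barrier plus the changes in zero-point energy and thermal enthalpy, plus the entropy term, which is minus the temperature times the change in entropy. In electronic energy 49.3 kcal/mol, in free energy 44.8 kcal/mol: this reaction's correction comes to -4.5 kcal/mol. 208 reactions counted for the class: a median correction of -4.8 kcal/mol, four in five between -5.8 kcal/mol and -3.8 kcal/mol; here it lies inside that range. Taking 4.8 kcal/mol off the electronic barrier of each of these reactions gave the one in free energy to within 1.0 kcal/mol in at least four cases in five: the margin to keep. 49.3 kcal/mol less 4.8 kcal/mol leaves 44.5 kcal/mol; computed: 44.8 kcal/mol; the gap, 0.3 kcal/mol, lies inside the margin.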